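Start with the drawing. The nitrone `[CH2:6]=[N+:1]([O-:2])C(C)(C)C` has a tert-butyl group on N1, and N1 links the two reacting ends: O2, with its formal negative charge, and C6, a methylene end with only hydrogens on it. The alkyne `[CH:3]#[C:4]SC` is a terminal one: C3 carries a hydrogen, and C4 carries the methylthio group, joined through sulfur.

Each end of the nitrone has to meet one end of the alkyne, and that can go two ways. On the substituted carbon at carbon path, C6-C4 and O2-C3 form, giving `CS[C:4]1=[CH:3][O:2][N:1](C(C)(C)C)[CH2:6]1`. On the substituted carbon at oxygen path, C6-C3 and O2-C4 form, giving `CS[C:4]1=[CH:3][CH2:6][N:1](C(C)(C)C)[O:2]1`. Both products are rings of five atoms holding N1, O2, C3, C4 and C6, and in both C6-N1 drops to a single bond and C3-C4 drops to a double bond. Both keep the tert-butyl group on N1 and the methylthio group on C4. The neighbour of C4 is what tells them apart: C6 in one ring, O2 in the other.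

The forecaster reasoned that the sulfur on C4 would feed lone-pair density into the triple bond and build it up on C3. It reasoned that C3 would then be the nucleophilic end of the alkyne. The forecaster judged that C6 would be the electrophilic end of the nitrone and O2 its nucleophilic end. The forecaster expected that pairing C3 with C6 and C4 with O2 would give the better orbital overlap and a more stabilised transition state. The forecaster expected that the substituted carbon at oxygen path would have the lower barrier. The forecaster thought that the moderate donor strength of the methylthio group would keep the gap between the barriers limited.

Unless something else is named, an energy here is an electronic energy at ωB97M-V/def2-TZVP on geometries from B3LYP-D3(BJ)/def2-SVP in the gas phase, and a barrier is counted from the separated molecules. The blind forecast that the substituted carbon at oxygen path would have the lower barrier does not hold: the barrier in electronic energy above the separated molecules at ωB97M-V/def2-TZVP//B3LYP-D3(BJ)/def2-SVP in the gas phase on the substituted carbon at oxygen path, 11.4 kcal/mol, is higher than that on the substituted carbon at carbon path, 10.2 kcal/mol. As for the size of the separation, the blind forecast of 2.5 kcal/mol for the gap by which the substituted carbon at oxygen path would lie below the other, both barriers taken in electronic energy above the separated molecules at ωB97M-V/def2-TZVP//B3LYP-D3(BJ)/def2-SVP in the gas phase, came out 3.7 kcal/mol too large. In the calculation, the barrier in electronic energy above the separated molecules at ωB97M-V/def2-TZVP//B3LYP-D3(BJ)/def2-SVP in the gas phase of the substituted carbon at carbon path lies 1.2 kcal/mol below that of the substituted carbon at oxygen path, and the substituted carbon at carbon path is favoured over the substituted carbon at oxygen path, of the paths computed.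

Now the transition states themselves, where the reacting atoms form a ring of five atoms on both paths. Charges are IAO charges and bond orders are Wiberg bond orders in the IAO basis, at B3LYP-D3(BJ)/def2-SVP. The transition state is early in both paths, and the two paths are about the same in the mean share of their change in bond order that the two forming bonds have made and the charge on C6, all at the transition state.

Next comes the balance between the two forming bonds. The synchronicity at the transition state of the substituted carbon at carbon path, 0.98, is larger than that at the transition state of the substituted carbon at oxygen path, 0.77. At the transition state of the substituted carbon at carbon path, O2-C3 and C6-C4 are about equally far along.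

The charges on the reacting atoms come after that. At the oxygen end, the charge on O2 at the transition state of the substituted carbon at oxygen path, -0.45 e, is more negative than that at the transition state of the substituted carbon at carbon path, -0.42 e. On the alkyne, the substituted carbon at oxygen path shows a charge of -0.28 e on C3 at the transition state of the substituted carbon at oxygen path and a charge of -0.18 e on C4. The substituted carbon at carbon path shows a charge of -0.27 e on C4 at the transition state of the substituted carbon at carbon path and a charge of -0.18 e on C3.

Looking on to the two ring products, the reaction energy in electronic energy between the separate, relaxed molecules of the two sides at ωB97M-V/def2-TZVP//B3LYP-D3(BJ)/def2-SVP in the gas phase on the substituted carbon at oxygen path, -50.5 kcal/mol, and that on the substituted carbon at carbon path, -49.8 kcal/mol, are about the same. One last comparison goes back to the barriers, this time at the level used for the geometries: the barrier in electronic energy above the separated molecules at B3LYP-D3(BJ)/def2-SVP in the gas phase on the substituted carbon at oxygen path, 5.3 kcal/mol, and that on the substituted carbon at carbon path, 5.4 kcal/mol, are about the same.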